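Student: When someone quotes "the barrier" for this rearrangement, which number do they mean?

Tutor: Look at the structures before any number. The reactant `C[C@@:8](OC(F)(F)F)([CH2:6][CH:4]=[CH2:1])[CH:2]=[CH2:9]` has a quaternary carbon, C8, that bears a methyl group, a trifluoromethoxy group, the vinyl group made of C2 and C9, and the allyl chain that starts at C6. In the step C6-C8 breaks and C1-C9 forms. C8-C2 rises to a double bond and C4-C6 rises to a double bond, while C1-C4 drops to a single bond and C2-C9 drops to a single bond. The product `C/[C:8](OC(F)(F)F)=[CH:2]/[CH2:9][CH2:1][CH:4]=[CH2:6]` keeps the methyl and trifluoromethoxy groups on C8. At the saddle point the reacting atoms form a ring of six atoms, in the boat shape.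

A forecaster who saw only the structures reasoned that a boat should cost more than a chair. It reasoned that the oxygen on C8 should steady the carbon as its bond stretches, and that the trifluoromethyl group should weaken this help. For the reaction energy, the forecaster argued that the product's double bond on C8, with its added substituents and its oxygen, should be stabilising, so it expected energy to be released.

Now the convention: what follows is electronic energy at ωB97M-V/def2-TZVP on geometries from B3LYP-D3(BJ)/def2-SVP in the gas phase wherever nothing else is named, with each barrier counted from the reactant at its lowest located minimum. For this boat saddle point the calculation finds a barrier of 47.3 kcal/mol in electronic energy above the reactant at its lowest located minimum at ωB97M-V/def2-TZVP//B3LYP-D3(BJ)/def2-SVP in the gas phase. The blind forecast of 32.0 kcal/mol for the barrier in electronic energy above the reactant at its lowest located minimum at ωB97M-V/def2-TZVP//B3LYP-D3(BJ)/def2-SVP in the gas phase was 15.3 kcal/mol too low. On the balance between the two sides, the blind forecast of -7.0 kcal/mol for the reaction energy in electronic energy between the separate, relaxed molecules of the two sides at ωB97M-V/def2-TZVP//B3LYP-D3(BJ)/def2-SVP in the gas phase was 4.9 kcal/mol too low.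

That was one kind of energy. With the vibrational ground level included, going from electronic energy to electronic energy with zero-point energy at B3LYP-D3(BJ)/def2-SVP in the gas phase lowers the barrier, counted from the reactant at its lowest located minimum, by 1.3 kcal/mol. The enthalpy of activation is the difference in heat content between saddle point and reactant, with thermal terms added to the zero-point-corrected energy. Here going from electronic energy to enthalpy at B3LYP-D3(BJ)/def2-SVP in the gas phase lowers the barrier, counted from the reactant at its lowest located minimum, by 1.6 kcal/mol. The free-energy version of the same climb is a barrier of 46.4 kcal/mol in free energy (harmonic, 1 atm) above the reactant at its lowest located minimum at ωB97M-V/def2-TZVP//B3LYP-D3(BJ)/def2-SVP in the gas phase. Treating the low modes after Grimme, one obtains a barrier of 46.4 kcal/mol in free energy (low modes after Grimme, 1 atm) above the reactant at its lowest located minimum at ωB97M-V/def2-TZVP//B3LYP-D3(BJ)/def2-SVP in the gas phase, and the change of standard state leaves a barrier of 46.4 kcal/mol in free energy (low modes after Grimme, 1 M) above the reactant at its lowest located minimum at ωB97M-V/def2-TZVP//B3LYP-D3(BJ)/def2-SVP in the gas phase.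

Finally, keep the geometries and change the level: the barrier in electronic energy above the reactant at its lowest located minimum in the gas phase, always with the saddle point and the minima on both sides as optimised at B3LYP-D3(BJ)/def2-SVP, comes to 39.0 kcal/mol at B3LYP-D3(BJ)/def2-SVP, 41.1 kcal/mol at B3LYP/6-31G(d), 38.9 kcal/mol at B3LYP-D3(BJ)/6-31G(d), 38.4 kcal/mol at B3LYP-D3(BJ)/def2-TZVP and 47.3 kcal/mol at ωB97M-V/def2-TZVP. Against the geometry's own level, going from B3LYP-D3(BJ)/def2-SVP to B3LYP/6-31G(d)//B3LYP-D3(BJ)/def2-SVP, in electronic energy in the gas phase, raises the barrier, counted from the reactant at its lowest located minimum, by 2.1 kcal/mol. With the triple-zeta basis, going from B3LYP-D3(BJ)/def2-SVP to B3LYP-D3(BJ)/def2-TZVP//B3LYP-D3(BJ)/def2-SVP, in electronic energy in the gas phase, moves the barrier, counted from the reactant at its lowest located minimum, by 0.6 kcal/mol, which counts as about the same.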